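How high is the barrier to carrying the methyl-bearing benzene ring through the plane of the fused pyrimidinone in this imine? The answer begins with the drawing: `Cc1ccc(-n2cc(/C=[N:3]/[n:5]3c(=O)c4ccccc4[n:8][c:7]3-[c:6]3[c:4]([CH3:2])ccc[cH:9]3)c(-c3ccncc3)n2)cc1`. The moving part is the bond C7-C6, which joins the ring carbon between the two ring nitrogens to the benzene ring. From N3 an imine leads to a pyrazole ring, which bears a pyridine ring and a methylphenyl group. H2 is one hydrogen on the methyl carbon C2. What happens here is a biaryl-type turn through the plane. Of the four atoms beside the axis, N5 bears a nitrogen substituent, N8 is bare, C4 bears a methyl group and C9 bears a hydrogen. OrbMol v2 (a neural network potential) yielded both geometries and energies. At the transition state N5 faces C9 and N8 faces C4.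

The forecaster, with only the drawing and the motion in hand, took the methyl group sliding past N8 as a mild contact, with N8 offering only a lone pair and perhaps a faint attraction to a methyl hydrogen. The forecaster judged the meeting of H9 with N3 the harder contact, with N5 holding N3 in the heterocycle plane and the neighbouring carbonyl buttressing it against leaning away. The worst pairing, methyl against N3, was set aside, as this passage avoided it. Flattening, the forecaster reasoned, regained some conjugation between the rings, yet this only partly repaid the strain, while the angles at C7 and C6 splayed outward and the rings puckered a little. The forecast settled on a moderate barrier. For the start, it pictured rings strongly twisted but short of perpendicular, allowing for residual conjugation and some tilt toward the lone-pair side.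

The calculation now stands against that forecast. The potential approximates ωB97M-V in def2-TZVPD. The energies come first, followed by the geometry along the passage. Energies are gas-phase electronic energy, measured from the starting form. The turn requires a climb of 11.6 kcal/mol to the saddle point. The path started from a single starting conformer. For the barrier the forecast came to 9.0 kcal/mol, 2.6 kcal/mol too low. The end lies at 0.4 kcal/mol against the start, which counts as level.

The ring planes come next. The angle between the two ring planes is about 70° in the form it leaves, 5° in the transition state and about 75° in the form it reaches. For the twist at the start the guess, 70°, equals what was computed. The two contacts follow, one on each side of the moving bond. At the saddle point, where N5 meets C9, N3···H9 is down to 2.01 Å. At the transition state, where N8 meets C4, N8···H2 is down to 2.44 Å. The remaining geometry concerns the moving bond and the atoms around it. C7-C6 is 1.49 Å in the form it leaves, 1.51 Å in the transition structure and 1.49 Å in the form it reaches. The angle C7-C6-C9 reads 123° at the saddle point, against 119° in the form it leaves and 119° in the form it reaches. The dihedral angle N5-C7-C6-C4 is 173° in the transition structure. Only this passage was computed, not the one that brings N5 past C4.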